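In `O=C[C:3]#[N+:7][S-:9].CC(C)C(=O)[CH:6]=[CH2:4]>>CC(C)C(=O)[C@@H:6]1[S:9][N:7]=[C:3](C=O)[CH2:4]1`, a formyl group sits on C3 and a ketone carbonyl, itself bearing an isopropyl group, sits on C6, while C4 is an unsubstituted methylene end. N7 carries the formal positive charge and S9, bound to N7, the formal negative charge. The step drawn here, read from left to right, is a 1,3-dipolar cycloaddition of a nitrile sulfide to an alkene. Partner A is `O=C[C:3]#[N+:7][S-:9]`, which bears C3, N7 and S9, and partner B is `[CH2:4]=[CH:6]C(=O)C(C)C`, which bears C4 and C6. Two bonds form, C3-C4 and S9-C6. The triple bond C3-N7 is drawn as a double bond in the product, and C4-C6 drops to a single bond. The product holds a five-membered ring.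

What could be foreseen from these structures alone? The forecaster reasoned that the formyl group would make C3 a still better acceptor. It reasoned that the ketone would leave C4 electron-poor and would leave C6 the larger share of the occupied orbital. The forecaster concluded that electrophilic C3 would meet electrophilic C4 and that the sulfur would meet C6, a weak match of charges. The forecaster expected a barrier above that of a well-matched pair, and it reasoned that the reactive dipole would temper that rise. For the geometry, the forecaster thought that the carbon-carbon contact would be the stiffer one and would carry the orbital overlap. The sulfur-carbon contact was thought to be softer, and it was expected to stay the longer of the two. The forecaster concluded that C3-C4 would be further along than S9-C6 by bond order.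

Now the saddle point. The optimised structure has C3-C4 at 2.26 Å and S9-C6 at 3.02 Å at the transition state. The forecast of 2.20 Å for C3-C4 was 0.06 Å too short, which counts as a hit. The forecast of 2.55 Å for S9-C6 was 0.47 Å too short. The ring that closes has a C3-C4 distance of 1.51 Å at the product end of the path and an S9-C6 distance of 1.88 Å.

How far have the bonds come? Here the charges are IAO charges and the bond orders are of Wiberg's kind, in the IAO basis, at B3LYP-D3(BJ)/def2-SVP. The bond order of C3-C4 at the transition state, 0.23, is larger than that of S9-C6, 0.13. In the same terms, C3-C4 has made 23% of its change in bond order at the transition state, and S9-C6 has made 14% of its change in bond order. The two multiple bonds of the drawing stand at a C3-N7 bond order of 2.13 and a C4-C6 bond order of 1.69. As for the sequence, along the path C3-C4 changes before S9-C6. The blind forecast that C3-C4 would be further along than S9-C6 at the transition state has the numbers leaning in its favour: they put C3-C4 ahead, though not by enough on every measure for a firm call. On average the two forming bonds stand at 18% of their change in bond order at the transition state, and the transition state is early. The path has a single stage.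

For the energies that come next, energies are given in free energy (harmonic, 1 atm) at ωB97M-V/def2-TZVP//B3LYP-D3(BJ)/def2-SVP in the gas phase, unless something else is named, and a barrier is counted from the complex of the two partners. How high is the climb? In the calculation the step has a barrier in free energy (harmonic, 1 atm) above the complex of the two partners at ωB97M-V/def2-TZVP//B3LYP-D3(BJ)/def2-SVP in the gas phase that comes to 11.5 kcal/mol. The blind forecast of 19.0 kcal/mol for the barrier in free energy (harmonic, 1 atm) above the complex of the two partners at ωB97M-V/def2-TZVP//B3LYP-D3(BJ)/def2-SVP in the gas phase was 7.5 kcal/mol too high.

What does it cost to bend each partner into shape? The electronic distortion energy of partner A at B3LYP-D3(BJ)/def2-SVP in the gas phase, 8.5 kcal/mol, is larger than that of partner B, 2.0 kcal/mol. Set against that bending stands an electronic interaction energy of -14.8 kcal/mol between the two distorted partners at the transition state at B3LYP-D3(BJ)/def2-SVP in the gas phase. Which pairing of frontier orbitals lies closer? The gap from the HOMO of partner A to the LUMO of partner B at B3LYP-D3(BJ)/def2-SVP, 5.1 eV, is larger than the gap from the HOMO of partner B to the LUMO of partner A at B3LYP-D3(BJ)/def2-SVP, 3.7 eV.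

Computed from end to end, the step has a reaction energy of -45.6 kcal/mol in free energy (harmonic, 1 atm) between the minima at the two ends of the path at ωB97M-V/def2-TZVP//B3LYP-D3(BJ)/def2-SVP in the gas phase.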